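Start with the bonds that have to be made and broken, and read them off the atom labels of this reaction: `CC(=O)[N-:9][N+:5](C)=[CH2:7].CO[C:4](C)=[CH2:6]>>CO[C@:4]1(C)[CH2:7][N:5](C)[N:9](C(C)=O)[CH2:6]1`. As drawn, from left to right, this step is a 1,3-dipolar cycloaddition of an azomethine imine to an alkene.

Which bonds are they? Two bonds form, C7-C4 and N9-C6. None of the others breaks: C7-N5 drops to a single bond, and C4-C6 drops to a single bond. Nothing leaves, and every atom of both molecules ends up in the product.

What are you looking at on the left? The azomethine imine `[CH2:7]=[N+:5](C)[N-:9]C(C)=O` offers a chain of three reacting atoms: C7, N5 and N9. C7 is a methylene end, double-bonded to N5. N5 carries a methyl group and the formal positive charge. N9 carries the formal negative charge and an acetyl group, attached through its carbonyl carbon.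

And the other molecule? The alkene `[CH2:6]=[C:4](C)OC` offers two reacting atoms, C4 and C6, joined by the double bond. C6 is a methylene end with two hydrogens. C4 carries a methyl group and a methoxy group, so both substituents of the alkene stand on this one carbon.

How do the ends pair up? The methylene end C7 goes to the substituted carbon C4, and N9 goes to the methylene end C6.

What is new in the product `CO[C@:4]1(C)[CH2:7][N:5](C)[N:9](C(C)=O)[CH2:6]1`? A five-membered ring closes, the formal charges are gone, and C4 is a stereocentre as drawn, bearing its methoxy and methyl groups and two ring carbons.

Geometries from B3LYP-D3(BJ)/def2-SVP; on them electronic energies in the gas phase, barriers from the separated molecules. At B3LYP-D3(BJ)/def2-SVP this step's barrier is 15.1 kcal/mol, at ωB97M-V/def2-TZVP 21.3 kcal/mol: a move by +6.2 kcal/mol. In its class, 95 steps computed alike, the same change comes to +5.7 kcal/mol in the median and to between +5.0 kcal/mol and +7.1 kcal/mol in eight of ten: this step lies inside that span. A next step of this class computed alike: its barrier at B3LYP-D3(BJ)/def2-SVP plus the class's median, give or take 1.4 kcal/mol, is what to expect at ωB97M-V/def2-TZVP: it held in eight of ten or more of these steps. For this step too the sum came within the allowance: 20.8 kcal/mol, 0.5 kcal/mol from its barrier at ωB97M-V/def2-TZVP; without the median added the miss is 6.2 kcal/mol; this step is itself among the 95 steps counted.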